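In `NC(=O)[CH2:1][CH2:7][O:5][CH:4]=[O:6]` a carbamoyl group sits directly on C1, the carbon that carries H1. In `COC(=O)c1ccc([CH2:1][CH2:7][O:5][CH:4]=[O:6])cc1` the same atom carries a 4-(methoxycarbonyl)phenyl group instead: a ring carbon is bonded to C1, and the ester group stands para to that ring carbon. Everything else is the same, with C1 joined to C7 and C7 joined to O5 of the formate, whose carbonyl oxygen is O6. For the carbamoyl member the reaction as drawn is `NC(=O)[CH2:1][CH2:7][O:5][CH:4]=[O:6]>>NC(=O)[CH:1]=[CH2:7].[O:5]=[CH:4][OH:6]`.

Both members change the same bonds. H1-O6 forms, H1-C1 and C7-O5 break, C1-C7 and C4-O5 rise to double bonds, and C4-O6 drops to a single bond. The reacting atoms form a ring of six atoms at the transition state. The varied group therefore stands on a reacting atom, one that gives up H1.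

What should this change do to the barrier? The forecaster reasoned that C1 would take on partial negative character in the transition state. It reasoned that a group able to conjugate with the forming double bond, or to delocalize that charge, should lower the barrier. The forecaster pictured the carbamoyl carbonyl as accepting the charge directly from its place on C1. The forecaster thought the 4-(methoxycarbonyl)phenyl group would only relay its effect through the ring. The forecaster judged an amide carbonyl a weaker acceptor than an ester, and that should keep the difference moderate. The forecaster concluded that the carbamoyl member would have the lower barrier and estimated the gap.

The level is ωB97M-V/def2-TZVP//B3LYP-D3(BJ)/def2-SVP in the gas phase and the energies are given in electronic energy, unless something else is named; a barrier is counted from the reactant at its lowest located minimum. As for the direction of the effect, the blind forecast that the carbamoyl member would have the lower barrier holds: the barrier in electronic energy above the reactant at its lowest located minimum at ωB97M-V/def2-TZVP//B3LYP-D3(BJ)/def2-SVP in the gas phase for the carbamoyl member, 46.0 kcal/mol, is lower than that for the 4-(methoxycarbonyl)phenyl member, 49.8 kcal/mol. The blind forecast of 2.0 kcal/mol for the gap by which the carbamoyl member would lie below the other, both barriers taken in electronic energy above the reactant at its lowest located minimum at ωB97M-V/def2-TZVP//B3LYP-D3(BJ)/def2-SVP in the gas phase, came out 1.8 kcal/mol too small, which counts as a hit. In the calculation, the barrier in electronic energy above the reactant at its lowest located minimum at ωB97M-V/def2-TZVP//B3LYP-D3(BJ)/def2-SVP in the gas phase of the carbamoyl member lies 3.8 kcal/mol below that of the 4-(methoxycarbonyl)phenyl member.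

What do the two transition states look like? By bond order is meant the Wiberg bond order in the IAO basis, by charge the IAO charge, at B3LYP-D3(BJ)/def2-SVP. The group stands on C1. The next bond to ask about is H1-C1, and in the optimised structures H1-C1 at the transition state of the 4-(methoxycarbonyl)phenyl member, 1.37 Å, is shorter than that bond at the transition state of the carbamoyl member, 1.42 Å. At the receiving end of H1, H1-O6 at the transition state of the 4-(methoxycarbonyl)phenyl member, 1.25 Å, is longer than that bond at the transition state of the carbamoyl member, 1.21 Å. At the carbon-oxygen bond that breaks, C7-O5 at the transition state of the carbamoyl member, 1.86 Å, is shorter than that bond at the transition state of the 4-(methoxycarbonyl)phenyl member, 1.90 Å. C7-O5 and H1-O6 are about equally far along at the transition state of the 4-(methoxycarbonyl)phenyl member, and the transition state is central in both members.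

Which charges differ? At C1, the seat of the group, the charge on C1 at the transition state of the carbamoyl member, -0.41 e, is more negative than that at the transition state of the 4-(methoxycarbonyl)phenyl member, -0.34 e. At O5, the charge on O5 at the transition state of the 4-(methoxycarbonyl)phenyl member, -0.42 e, is more negative than that at the transition state of the carbamoyl member, -0.39 e. Elsewhere in the ring, the two members are about the same in the charge on H1, the charge on C7 and the charge on O6, all at the transition state.

Where does the step end? Once the products are apart, the reaction energy in electronic energy between the separate, relaxed molecules of the two sides at ωB97M-V/def2-TZVP//B3LYP-D3(BJ)/def2-SVP in the gas phase for the carbamoyl member, 17.4 kcal/mol, is higher than that for the 4-(methoxycarbonyl)phenyl member, 16.2 kcal/mol.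

And with the energies of the geometry optimisation itself? The barrier in electronic energy above the reactant at its lowest located minimum at B3LYP-D3(BJ)/def2-SVP in the gas phase for the carbamoyl member, 42.6 kcal/mol, is lower than that for the 4-(methoxycarbonyl)phenyl member, 45.1 kcal/mol.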